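`C/[N:1]=[CH:9]/[C:7]([N+](=O)[O-])=[CH:3]\[O:5][C:6](C)=O`

Question: what does putting an isopropoxy group on C7 in place of a nitro group do to the barrier of the acetyl shift from O5 to N1, and what differs at the transition state?

The nitro member is `C/[N:1]=[CH:9]/[C:7]([N+](=O)[O-])=[CH:3]\[O:5][C:6](C)=O>>C[N:1](/[CH:9]=[C:7](/[N+](=O)[O-])[CH:3]=[O:5])[C:6](C)=O`, and the isopropoxy member is `CC(C)O[C:7](/[CH:9]=[N:1]/C)=[CH:3]/[O:5][C:6](C)=O>>CC(C)O/[C:7](=[CH:9]/[N:1](C)[C:6](C)=O)[CH:3]=[O:5]`. Reading the two drawings, the acetyl carbon C6 moves from oxygen to nitrogen: N1-C6 forms and O5-C6 breaks in the same step. In the drawn structures the chain between them reorganises as well. C9-C7 rises to a double bond, C3-O5 rises to a double bond, and N1-C9 and C7-C3 each drop to a single bond.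

The two members differ in one group, the one on C7. C7 belongs to neither the bond that forms nor the bond that breaks. It stands between C9, which carries N1, and C3, which carries O5. Two questions are open: how high is the barrier in each member, and what happens at each saddle point to the two bonds at C6?

Unless something else is named, an energy here is an electronic energy at ωB97M-V/def2-TZVP on geometries from B3LYP-D3(BJ)/def2-SVP in the gas phase, and a barrier is counted from the reactant at its lowest located minimum. In the calculation, from the nitro member to the isopropoxy member the barrier in electronic energy above the reactant at its lowest located minimum at ωB97M-V/def2-TZVP//B3LYP-D3(BJ)/def2-SVP in the gas phase goes up by 8.1 kcal/mol, from 7.9 kcal/mol to 16.0 kcal/mol.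

Now the transition states. Bond orders are Wiberg bond orders in the IAO basis, at B3LYP-D3(BJ)/def2-SVP. Start with the new bond at nitrogen: how long is it at each saddle point? In the optimised structures, N1-C6 at the transition state of the nitro member, 1.92 Å, is longer than that bond at the transition state of the isopropoxy member, 1.83 Å. Then the bond that breaks, on the oxygen side of the acetyl carbon. Here O5-C6 at the transition state of the nitro member, 1.63 Å, is longer than that bond at the transition state of the isopropoxy member, 1.55 Å.

How far have the two bonds come in bond order? For this pair, the mean share of their change in bond order that the two forming and breaking bonds have made at the transition state of the nitro member, 39%, and that at the transition state of the isopropoxy member, 37%, are about the same. Where on the path do the saddle points stand? Along the computed path, the transition state is early in both members. How evenly do the two bonds change? Across the pair, the synchronicity at the transition state of the nitro member, 0.93, is larger than that at the transition state of the isopropoxy member, 0.86.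

Where does the step end? For the finished shift, the calculation has it that the reaction energy in electronic energy between the separate, relaxed molecules of the two sides at ωB97M-V/def2-TZVP//B3LYP-D3(BJ)/def2-SVP in the gas phase for the isopropoxy member, -6.1 kcal/mol, is higher than that for the nitro member, -11.0 kcal/mol.

Does the barrier go along with the O5-C6 distance at the transition state in this pair?

In this pair the lower barrier in electronic energy above the reactant at its lowest located minimum at ωB97M-V/def2-TZVP//B3LYP-D3(BJ)/def2-SVP in the gas phase goes with the longer O5-C6 distance at the transition state.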